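Which bonds have to be made, and which lost, among the labelled atoms of `[CH2:1]=[N+:7]=[N-:9].C[C:6](C1CC1)=[CH2:8]>>C[C@@:6]1(C2CC2)[CH2:1][N:7]=[N:9][CH2:8]1`? As drawn, from left to right, this step is a 1,3-dipolar cycloaddition of a diazo compound to an alkene.

Two bonds form: C1-C6 and N9-C8. Each of them joins an atom of one molecule to an atom of the other. Of the bonds that the molecules bring with them, C1-N7 drops to a single bond, and C6-C8 drops to a single bond. Each of these two pairs of atoms stays bonded in the product. Between N7 and N9 the drawing shows a double bond on both sides of the arrow.

What does each molecule bring to these atoms? In the diazo compound `[CH2:1]=[N+:7]=[N-:9]`, three heavy atoms form an open chain. C1 is a methylene carbon with two hydrogens, N7 in the middle carries the formal positive charge, and the terminal N9 carries the formal negative charge. In the alkene `[CH2:8]=[C:6](C)C1CC1`, the double bond joins C6 and C8. C6 bears a methyl group and a cyclopropyl group, and C8 is a methylene end with two hydrogens.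

Which end meets which? The two ends of the diazo chain take the two alkene carbons: C1 bonds to the substituted carbon C6, and N9 bonds to the methylene end C8. At the saddle point, the reacting atoms C1, N7, N9, C8 and C6 form a ring of five atoms.

What is new in the product `C[C:6]1(C2CC2)[CH2:1][N:7]=[N:9][CH2:8]1`? It holds a five-membered ring with a nitrogen-nitrogen double bond. C6 now bears four carbon neighbours, and N7 and N9 carry no formal charge.

Counted from the separated molecules: electronic energies, gas phase, geometries from B3LYP-D3(BJ)/def2-SVP throughout. This step's barrier reads 22.8 kcal/mol at B3LYP/def2-SVP and 15.7 kcal/mol at B3LYP-D3(BJ)/def2-SVP, a move by -7.1 kcal/mol. Eight of ten of the 633 steps of its class computed alike show a move between -10.2 kcal/mol and -6.8 kcal/mol, with a median of -8.4 kcal/mol: this step lies inside that span. A next step of this class computed alike: its barrier at B3LYP/def2-SVP plus the class's median, give or take 1.8 kcal/mol, is what to expect at B3LYP-D3(BJ)/def2-SVP: it held in eight of ten or more of these steps. This step's own sum, 14.4 kcal/mol, misses its barrier at B3LYP-D3(BJ)/def2-SVP by 1.3 kcal/mol: within the allowance.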